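The bonds that have to be made and broken are named by the atom labels of the reaction `C[C:5](=O)[OH:8].N[C:2](N)=[CH2:7]>>C[C:5](=O)[C:2](N)(N)[CH2:7][OH:8]`. The steps of one class all share one pattern of changing bonds between the same elements; in this step a carbon-carbon bond forms, a carbon-oxygen bond forms, a carbon-oxygen bond breaks and a carbon-carbon double bond becomes a single bond; the members are steps that start from two molecules, taken from a public data set and computed anew. Of a structure only the changing bonds, and which of them have an atom in common, decide on membership; 10 non-hydrogen atoms is the largest member's size.

C5-C2 and O8-C7 are the two bonds to make, and C5-O8 is the one bond to break. The molecule on the left is acetic acid: C5 is its carboxyl carbon, bonded to a methyl group, to a carbonyl oxygen and to the hydroxyl oxygen O8. Its partner is an ethene with two amino groups on C2 and a methylene end at C7, and the double bond C2-C7 joins these two carbons. C5 and C2 belong to different molecules, as do O8 and C7, so each new bond links the two molecules. The acid is divided at C5-O8, and its two fragments add across C2-C7, which drops to a single bond. At the saddle point the reacting atoms C5, C2, C7 and O8 form a ring of four atoms. In the product, C5 is a ketone carbon bearing C2, C2 is a saturated carbon bearing the two amino groups, C5 and C7, and C7 is a methylene carbon bearing the hydroxyl group O8.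

The geometries come from B3LYP-D3(BJ)/def2-SVP; the barriers, electronic energies in the gas phase, count from the separated molecules. The barrier of this step: 72.5 kcal/mol at M06-2X/def2-TZVP; 70.1 kcal/mol at ωB97M-V/def2-TZVP; the move, -2.4 kcal/mol. Among the 179 steps of its class computed alike the median move is -2.8 kcal/mol; between -4.1 kcal/mol and -1.7 kcal/mol lie eight of ten: this step lies inside that span. What carries over to a next step computed alike is the barrier at M06-2X/def2-TZVP plus the class's median, with an allowance of 1.3 kcal/mol, as an estimate of the barrier at ωB97M-V/def2-TZVP: it held in eight of ten or more of these steps. Taken as it is, this step's barrier at M06-2X/def2-TZVP misses the one at ωB97M-V/def2-TZVP by 2.4 kcal/mol; with the median added the sum reads 69.7 kcal/mol and misses by 0.4 kcal/mol: within the allowance. The 179 steps counted include this step.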